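`C1C[N+:4]([O-:8])=[CH:6]C1.C[C:9](C)=[CH:3][N+](=O)[O-]`

Two bonds have to be made in this reaction, C6-C9 and O8-C3: `C1C[N+:4]([O-:8])=[CH:6]C1.C[C:9](C)=[CH:3][N+](=O)[O-]>>C[C:9]1(C)[C@@H:6]2CCC[N:4]2[O:8][C@@H:3]1[N+](=O)[O-]`. In the same step, C6-N4 drops to a single bond and C9-C3 drops to a single bond. As drawn, from left to right, this step is a 1,3-dipolar cycloaddition of a nitrone to an alkene. The nitrone `[O-:8][N+:4]1=[CH:6]CCC1` is a five-membered ring. In it, N4 carries a formal positive charge, O8 a formal negative charge, and C6 is the carbon double-bonded to N4. The alkene `C[C:9](C)=[CH:3][N+](=O)[O-]` carries two methyl groups on one carbon, C9, and the nitro group on the other, C3. In the product `C[C:9]1(C)[C@@H:6]2CCC[N:4]2[O:8][C@@H:3]1[N+](=O)[O-]`, the new bonds close a ring through N4, O8, C3, C9 and C6, which shares N4 and C6 with the original ring. At the transition state the reacting atoms form a ring of five atoms, and the shape is endo, with nitro as the reference group.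

From here on the account rests on the calculation. For all that comes next, the level is B3LYP-D3(BJ)/def2-SVP in the gas phase, the energies are given in electronic energy and a barrier is counted from the complex of the two partners, unless something else is named. The bonds are followed by their lengths and orders, and the bond orders are of Wiberg's kind, in the IAO basis and the charges are IAO charges. The pairs to look at are C6 with C9 and O8 with C3. 23% into the stretch of the path in which the bonds change, the electronic energy at B3LYP-D3(BJ)/def2-SVP in the gas phase stands at 11.2 kcal/mol above the complex of the two partners; C6-C9 is 2.41 Å long (bond order 0.16), O8-C3 is 2.31 Å long (0.13).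

Where does the transition state lie on this stretch? The transition state is reached at 51% of the stretch of the path in which the bonds change. The calculation finds a barrier that comes to 17.7 kcal/mol above the complex of the two partners, in electronic energy at B3LYP-D3(BJ)/def2-SVP in the gas phase. Beside it stands a barrier that comes to 21.3 kcal/mol above the complex of the two partners, in electronic energy at ωB97M-V/def2-TZVP//B3LYP-D3(BJ)/def2-SVP in the gas phase. How far have the bond changes come at that point? Judged by how far the bond changes have come at the transition state, 44% on average (under 40% early, over 60% late), the transition state is central; the per cent of the stretch says where it lies on the way, which is another measure. Which of the two new bonds, C6-C9 or O8-C3, has come further there? At the transition state, C6-C9 is further along than O8-C3.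

And do these two bonds change together or one after the other? Along the path C6-C9 changes before O8-C3. By what point has each of them made half of its change? C6-C9 has made half of its change by 49% of the stretch of the path in which the bonds change, and O8-C3 has made half of its change by 65% of that stretch. Along the path the bonds change in one stage.

On the far side of the saddle point, the pairs to look at again are C6 with C9 and O8 with C3. 97% into the stretch of the path in which the bonds change, the electronic energy at B3LYP-D3(BJ)/def2-SVP in the gas phase stands at 6.9 kcal/mol below the complex of the two partners; C6-C9 is 1.62 Å long (bond order 0.91), O8-C3 is 1.48 Å long (0.93). The point at 97% of that stretch is not the path's end: its energy stands 9.5 kcal/mol above the minimum at the product end of the path. The step has a reaction energy that comes to -16.4 kcal/mol between the minima at the two ends of the path, in electronic energy at B3LYP-D3(BJ)/def2-SVP in the gas phase.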